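`O=[N+]([O-])c1ccc([C:7]#[N+:8][N-:5][C:9](C(F)(F)F)=[CH2:2])cc1`

The question: how high is the barrier of the step drawn below at each of the levels of theory to hand, and by how much does each value differ from the one at the level of the optimised geometries?

The structures come first. C7 carries a benzene ring with a nitro group para to it. C9 carries a trifluoromethyl group and is joined by a double bond to the methylene end C2. Between these two carbons stand N8, with a formal positive charge, and N5, with a formal negative charge, so C7 and C2 are the two ends of a chain of five atoms. The step reads `O=[N+]([O-])c1ccc([C:7]#[N+:8][N-:5][C:9](C(F)(F)F)=[CH2:2])cc1>>O=[N+]([O-])c1ccc([C:7]2=[N:8][N:5]=[C:9](C(F)(F)F)[CH2:2]2)cc1`.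

The step drawn here, read from left to right, is a 1,5-electrocyclisation of an N-vinyl nitrile imine.

Across the arrow, C7-C2 forms, and the product holds a five-membered ring of C7, N8, N5, C9 and C2. C9-C2 drops to a single bond and N5-C9 rises to a double bond. C7-N8 is drawn triple on the left and double on the right, and the formal charges are gone from the product.

Here the level is B3LYP-D3(BJ)/def2-SVP in the gas phase, energies are told in electronic energy and a barrier is measured from the reactant at its lowest located minimum, save where something else is named. The saddle point and the minima on both sides were optimised at this level, and each further level named below is a single point on those geometries.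

How high does the saddle point stand, and what does the whole step come to? The calculation finds a barrier of 21.1 kcal/mol above the reactant at its lowest located minimum, in electronic energy at B3LYP-D3(BJ)/def2-SVP in the gas phase. For the two ends of the step it yields a reaction energy that comes to -35.5 kcal/mol between the reactant and the product, each at its lowest located minimum, in electronic energy at B3LYP-D3(BJ)/def2-SVP in the gas phase.

What do other levels make of the same structures? Take the functionals one after another, beginning with the two levels that keep the basis set of the geometries.

The first of these two gives a barrier of 20.8 kcal/mol above the reactant at its lowest located minimum, in electronic energy at PBE0-D3(BJ)/def2-SVP//B3LYP-D3(BJ)/def2-SVP in the gas phase. The step as a whole stands at a reaction energy that comes to -40.7 kcal/mol between the reactant and the product, each at its lowest located minimum, in electronic energy at PBE0-D3(BJ)/def2-SVP//B3LYP-D3(BJ)/def2-SVP in the gas phase. From B3LYP-D3(BJ)/def2-SVP to PBE0-D3(BJ)/def2-SVP//B3LYP-D3(BJ)/def2-SVP the barrier, counted from the reactant at its lowest located minimum, moves by 0.3 kcal/mol: the two values count as about the same; both barriers are in electronic energy in the gas phase.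

The second of the two gives a barrier of 19.5 kcal/mol above the reactant at its lowest located minimum, in electronic energy at ωB97X-D/def2-SVP//B3LYP-D3(BJ)/def2-SVP in the gas phase. For the whole step there is a reaction energy that comes to -45.0 kcal/mol between the reactant and the product, each at its lowest located minimum, in electronic energy at ωB97X-D/def2-SVP//B3LYP-D3(BJ)/def2-SVP in the gas phase. From B3LYP-D3(BJ)/def2-SVP to ωB97X-D/def2-SVP//B3LYP-D3(BJ)/def2-SVP the barrier, counted from the reactant at its lowest located minimum, falls by 1.6 kcal/mol; both barriers are in electronic energy in the gas phase.

One level remains, and it has a functional and a basis set of its own. How far does its value lie from the starting one?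

Here the step has a barrier of 19.8 kcal/mol above the reactant at its lowest located minimum, in electronic energy at M06-2X/6-311+G(d,p)//B3LYP-D3(BJ)/def2-SVP in the gas phase. Its two ends are separated by a reaction energy that comes to -43.5 kcal/mol between the reactant and the product, each at its lowest located minimum, in electronic energy at M06-2X/6-311+G(d,p)//B3LYP-D3(BJ)/def2-SVP in the gas phase. From B3LYP-D3(BJ)/def2-SVP to M06-2X/6-311+G(d,p)//B3LYP-D3(BJ)/def2-SVP the barrier, counted from the reactant at its lowest located minimum, falls by 1.3 kcal/mol; both barriers are in electronic energy in the gas phase.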